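The bonds to be made and broken are named by the atom labels of the reaction as drawn, `C/[CH:6]=[CH:1]/C.Fc1c(F)c(F)c([C:4](=[O:10])[O:3][OH:5])c(F)c1F>>C[C@@H:6]1[C@@H:1](C)[O:5]1.Fc1c(F)c(F)c([C:4]([OH:10])=[O:3])c(F)c1F`. As drawn, from left to right, this step is an epoxidation of an alkene by a peracid (the Prilezhaev reaction). C6-O5, C1-O5 and H5-O10 have to be made; O5-H5 and O5-O3 have to be broken. On the left stands an alkene of four carbons, in which C6 and C1 are joined by the double bond. Each of these two carbons bears one methyl group and one hydrogen, and the methyl groups lie trans across C6-C1. The second reactant is pentafluoroperoxybenzoic acid, a benzene ring with five fluorine atoms and one carbon substituent, C4. C4 carries a double bond to O10 and a single bond to O3; O3 is joined to O5, and O5 to H5. On the right stand two molecules. One is an epoxide, a three-membered ring of one oxygen and two carbons, with a methyl group on each ring carbon and a defined configuration drawn at both. O5 is the ring oxygen, bonded to both C6 and C1, and C6-C1 drops to a single bond. The other product is pentafluorobenzoic acid. O5 passes from O3 to the alkene carbons, and H5 passes from O5 to O10. O3-C4 rises to a double bond, and C4-O10 drops to a single bond, which leaves O3 as the carbonyl oxygen of the acid and O10 as its hydroxyl oxygen. Both levels are run on one set of geometries, from B3LYP-D3(BJ)/def2-SVP; the comparison is of electronic energies in the gas phase; by reaction energy is meant the difference between the separate, relaxed molecules of the two sides. The reaction energy of this step is -51.8 kcal/mol at B3LYP-D3(BJ)/def2-SVP, -49.2 kcal/mol at B3LYP-D3(BJ)/def2-TZVP; that is a shift of +2.6 kcal/mol. Among the 503 steps counted for this class, the shift has a median of +2.8 kcal/mol, eight of ten from +2.3 kcal/mol to +3.4 kcal/mol; this step, one of those counted, lies inside that span. As to a further step of the class, the class's rule gives that step's reaction energy at B3LYP-D3(BJ)/def2-TZVP as the one at B3LYP-D3(BJ)/def2-SVP plus 2.8 kcal/mol, with a margin of 0.6 kcal/mol (how far that span reaches from its median); it is the shift's spread that the margin measures: how near either level comes to the true value is another matter. Applied to this step, the rule turns -51.8 kcal/mol into -49.0 kcal/mol (plus 2.8 kcal/mol), where B3LYP-D3(BJ)/def2-TZVP gives -49.2 kcal/mol, a gap of 0.2 kcal/mol, inside the margin.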